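The bonds that have to be made and broken stand in the labelled reaction `C[C:10]#[N+:4][N-:6]/[CH:3]=[C:5](/C1CCCC1)[CH3:8]>>C/[CH:10]=[N:4]/[N:6]=[CH:3]\[C:5](C1CCCC1)=[CH2:8]`: H8-C10 forms and H8-C8 breaks. H8 starts on C8, a methyl carbon attached to C5, and ends on C10, which also carries a methyl group. The chain that links these two carbons runs through C5, C3, N6 and N4. C5 also bears a cyclopentyl ring, and C3 carries one hydrogen in both structures. As drawn, the reactant has a formal positive charge on N4 and a formal negative charge on N6, while the product has no formal charges. In the drawn product, C8-C5 rises to a double bond, C5-C3 drops to a single bond and C3-N6 rises to a double bond. N4-C10 is a triple bond on the left of the reaction and a double bond on the right. The step drawn here, read from left to right, is a [1,6] shift of hydrogen from a methyl group, cis to the dipole on the far carbon of the vinyl group, to the nitrile carbon of an N-vinyl nitrile imine, giving an azine. This shift is one of two rival steps of this nitrile imine, and this calculation does not show it to beat the other, ring closure to a 4H-pyrazole.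

How high is the barrier to this shift, what is the energy of the product against the reactant, and how far do these two numbers differ from one level of theory to another? The saddle point and the minima on both sides were optimised at B3LYP-D3(BJ)/def2-SVP, and every other level here is a single point on those geometries. Energies are given in electronic energy at B3LYP-D3(BJ)/def2-SVP in the gas phase and a barrier is counted from the reactant at its lowest located minimum, unless something else is named.

The shifts come first, one level at a time. Set against B3LYP-D3(BJ)/def2-SVP, B3LYP-D3(BJ)/def2-TZVP//B3LYP-D3(BJ)/def2-SVP moves the barrier, counted from the reactant at its lowest located minimum, by 0.7 kcal/mol: the two values count as about the same; both barriers are in electronic energy in the gas phase. The two remaining levels keep this basis set, each with a functional of its own. Set against B3LYP-D3(BJ)/def2-SVP, PBE0-D3(BJ)/def2-TZVP//B3LYP-D3(BJ)/def2-SVP moves the barrier, counted from the reactant at its lowest located minimum, by 0.6 kcal/mol: the two values count as about the same; both barriers are in electronic energy in the gas phase. One level remains. Set against B3LYP-D3(BJ)/def2-SVP, ωB97X-D/def2-TZVP//B3LYP-D3(BJ)/def2-SVP raises the barrier, counted from the reactant at its lowest located minimum, by 1.5 kcal/mol; both barriers are in electronic energy in the gas phase.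

The barriers themselves come in the same order of levels, opening with the geometry's own. The passage of H8 from C8 to C10 meets a 25.7 kcal/mol barrier in electronic energy above the reactant at its lowest located minimum at B3LYP-D3(BJ)/def2-SVP in the gas phase. The first single point gives a 26.4 kcal/mol barrier in electronic energy above the reactant at its lowest located minimum at B3LYP-D3(BJ)/def2-TZVP//B3LYP-D3(BJ)/def2-SVP in the gas phase. The second single point yields a 25.1 kcal/mol barrier in electronic energy above the reactant at its lowest located minimum at PBE0-D3(BJ)/def2-TZVP//B3LYP-D3(BJ)/def2-SVP in the gas phase. The third assigns the shift a 27.2 kcal/mol barrier in electronic energy above the reactant at its lowest located minimum at ωB97X-D/def2-TZVP//B3LYP-D3(BJ)/def2-SVP in the gas phase.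

The azine product has its own set of numbers, taken in the same order. The geometry's own level gives a reaction energy that comes to -17.6 kcal/mol in electronic energy between the reactant and the product, each at its lowest located minimum at B3LYP-D3(BJ)/def2-SVP in the gas phase. The first single point yields a reaction energy that comes to -19.1 kcal/mol in electronic energy between the reactant and the product, each at its lowest located minimum at B3LYP-D3(BJ)/def2-TZVP//B3LYP-D3(BJ)/def2-SVP in the gas phase. The second single point assigns the step a reaction energy that comes to -17.9 kcal/mol in electronic energy between the reactant and the product, each at its lowest located minimum at PBE0-D3(BJ)/def2-TZVP//B3LYP-D3(BJ)/def2-SVP in the gas phase. The third comes out with a reaction energy that comes to -21.2 kcal/mol in electronic energy between the reactant and the product, each at its lowest located minimum at ωB97X-D/def2-TZVP//B3LYP-D3(BJ)/def2-SVP in the gas phase.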